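A cyano group, a methoxy group and two methyl groups stand on or next to the reacting atoms of `C/[N+:8]([CH2-:3])=[CH:5]/C#N.CO[C:6](C)=[CH2:2]>>CO[C@@:6]1(C)[CH2:3][N:8](C)[C@@H:5](C#N)[CH2:2]1`. As drawn, from left to right, this step is a 1,3-dipolar cycloaddition of an azomethine ylide to an alkene.

What does the dipole carry? In `C/[N+:8]([CH2-:3])=[CH:5]/C#N`, N8 bears a methyl group and a formal positive charge. C3 is a methylene end with a formal negative charge, and C5 bears one hydrogen and the cyano group.

What does the alkene carry? In `CO[C:6](C)=[CH2:2]`, C6 bears the methoxy group and a methyl group, and C2 is a methylene end.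

Which bonds change? Two bonds form: C5-C2 and C3-C6. C2-C6 drops to a single bond, and the carbon-nitrogen double bond of the dipole becomes a single bond.

What is new in the product? `CO[C@@:6]1(C)[CH2:3][N:8](C)[C@@H:5](C#N)[CH2:2]1` holds a five-membered ring of one nitrogen and four carbons, and its nitrogen is neutral. C2 and C3 are now ring methylene groups, C5 a ring carbon with one hydrogen and the cyano group, and C6 a ring carbon with the methoxy and methyl groups.

Gas phase, electronic energies, barriers from the separated molecules; the geometries come from B3LYP-D3(BJ)/def2-SVP. Between M06-2X/def2-TZVP and ωB97M-V/def2-TZVP this step's barrier moves by -0.4 kcal/mol: from 10.2 kcal/mol to 9.8 kcal/mol. For that change the class's median is -0.3 kcal/mol over 61 steps computed alike; eight of ten lie between -0.7 kcal/mol and 0.0 kcal/mol; this step lies inside that span. A small median move, -0.3 kcal/mol: what counts on a next step of this class computed alike is the allowance, 0.4 kcal/mol around the barrier at M06-2X/def2-TZVP with the median added: it held in eight of ten or more of these steps. Taken as it is, this step's barrier at M06-2X/def2-TZVP misses the one at ωB97M-V/def2-TZVP by 0.4 kcal/mol; once the median is added the distance is 0.1 kcal/mol (the sum: 9.9 kcal/mol): within the allowance. This step is one of the 61 steps counted.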